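`CC[C:2]#[N+:8][CH2-:1].C[C:5]1=[CH:6]C1>>CC[C:2]1=[N:8][CH2:1][C@@:5]2(C)C[C@@H:6]12`

`[CH:2]#[N+:8][CH2-:1].C[C:5]1=[CH:6]C1>>C[C@@:5]12C[C@@H:6]1[CH:2]=[N:8][CH2:1]2`

Taken from left to right as drawn, each of the two reactions is a 1,3-dipolar cycloaddition of a nitrile ylide to an alkene.

One group separates the two: C2 of the ylide carries an ethyl group in the ethyl member and a hydrogen in the hydrogen member. On the left-hand side of each reaction stand two molecules. One is the nitrile ylide, a chain of C2, N8 and the methylene end C1, with a positive formal charge on N8 and a negative one on C1. The other is a methylcyclopropene, whose three-membered ring holds the C6-C5 double bond, with the methyl group on C5. The right-hand side is one neutral molecule: a five-membered ring of C2, N8, C1, C5 and C6, fused to the three-membered ring. In both reactions C2-C6 forms and C1-C5 forms. C6-C5 drops to a single bond, and the carbon-nitrogen triple bond of the ylide is a double bond in the product. The ethyl group or the hydrogen sits directly on C2 on both sides, one of the atoms whose bonds change.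

The four numbers rest on the structures optimised at B3LYP-D3(BJ)/def2-SVP; the four reaction energies are electronic energies, computed for the gas phase; which member has the lower, that is the more negative, reaction energy is said only for differences above 1.0 kcal/mol; either member's reaction energy is a difference between the separate, relaxed molecules of the two sides: right-hand side less left-hand side.

Taken at B3LYP-D3(BJ)/def2-SVP, the reaction energy is -95.9 kcal/mol in the ethyl member's case and -94.1 kcal/mol in the hydrogen member's, so that the ethyl member lies 1.8 kcal/mol lower.

The reaction energies at ωB97M-V/def2-TZVP are -102.7 kcal/mol (the ethyl member) and -100.6 kcal/mol (the hydrogen member); the two differ by 2.1 kcal/mol, with the ethyl member the lower.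

The difference, the hydrogen member's reaction energy less the ethyl member's, is itself a reaction energy: that of a formal exchange, the hydrogen member's reaction run forwards and the ethyl member's run backwards.

The shifts from B3LYP-D3(BJ)/def2-SVP to ωB97M-V/def2-TZVP are -6.8 kcal/mol (the ethyl member) and -6.5 kcal/mol (the hydrogen member); the difference between the two changes by 0.3 kcal/mol, from +1.8 kcal/mol to +2.1 kcal/mol.

From 315 reactions of this class 328 pairs were formed and counted: the median shift of a reaction energy is 6.4 kcal/mol in size, the median change of a difference 0.5 kcal/mol; eight in ten differences change by 1.1 kcal/mol or less; a lower member is named at B3LYP-D3(BJ)/def2-SVP in 225 pairs; at ωB97M-V/def2-TZVP that member stays lower in 201, gives way in none, and the call is too close in 24; the pairs counted for the class include this pair.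

If a pair is a new one of this class, take the difference as it stands at B3LYP-D3(BJ)/def2-SVP and use that value at ωB97M-V/def2-TZVP: eight pairs out of ten stay within 1.1 kcal/mol; the ranking is kept in 201 of 225 ranked pairs; one reaction energy alone shifts by 6.4 kcal/mol in the median, at least double the 0.5 kcal/mol of a difference; the 1.1 kcal/mol reflects how the differences scatter, not how accurate either level is.

Carried over unchanged, this pair's difference would be off by 0.3 kcal/mol, within the 1.1 kcal/mol allowed; and the ethyl member keeps the lower reaction energy from B3LYP-D3(BJ)/def2-SVP to ωB97M-V/def2-TZVP.

How often such an estimate holds was counted on some computed cases of the class; for further cases it may hold less often.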